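Student: When this open chain closes to the four-membered ring, where along the way does the new bond get made, and how high is the top?

Tutor: Let us start with what the drawing shows. The reactant is `C/[N:3]=[C:6](O)/[C:8](N)=[CH:1]/C`, a chain of four reacting atoms: N3, C6, C8 and C1. N3 carries a methyl group and is drawn with a double bond to C6. C6 bears a hydroxyl group and is joined by a single bond to C8. C8 bears an amino group and is drawn with a double bond to C1. C1 is the other end of the chain; it holds one hydrogen and a methyl group. The product is `C[N:3]1[C:6](O)=[C:8](N)[CH:1]1C`. Every substituent sits on the same atom as in the chain, but the two ends are now joined, so the four reacting atoms make up a ring of four.

Now list what has to change. C1-N3 forms; it is the only new bond. C8-C1 drops to a single bond. C6-C8 rises to a double bond. C6-N3 drops to a single bond. Nothing breaks outright, and the reacting atoms at the transition state are the same four that end up in the ring.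

That leaves open questions which the drawing alone does not settle. How long is the gap between the two chain ends when the bond changes set in? Where on the path does the transition state lie? How high is it? And what does the ring bond look like at the end of the stretch?

Two conventions are needed to walk the path. On energies: what follows is electronic energy at B3LYP-D3(BJ)/def2-SVP in the gas phase wherever nothing else is named, with each barrier counted from the minimum at the reactant end of the path. On bonding: the bond orders are of Wiberg's kind, in the IAO basis.

Look at the two chain ends, C1 and N3, at the start of the stretch. The calculation finds that 1% into the stretch of the path in which the bonds change, the electronic energy at B3LYP-D3(BJ)/def2-SVP in the gas phase stands at 30.2 kcal/mol above the minimum at the reactant end of the path; C1-N3 is 2.48 Å long (bond order 0.11).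

Does anything interrupt the way from here to the ring? According to the calculation, the path runs in one stage.

Next, keep your eye on the same pair of atoms and ask where the top lies. The calculation places it so that the transition state comes at 60% of the stretch of the path in which the bonds change. For the new bond itself, C1-N3 is half changed at 56% of that stretch. As a verdict on the position, judged by how far the bond changes have come, the transition state is central.

How high is that top? The path's own level gives a barrier of 52.3 kcal/mol in electronic energy above the minimum at the reactant end of the path at B3LYP-D3(BJ)/def2-SVP in the gas phase. A single-point energy on the same geometries gives a barrier of 51.8 kcal/mol in electronic energy above the minimum at the reactant end of the path at ωB97M-V/def2-TZVP//B3LYP-D3(BJ)/def2-SVP in the gas phase.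

Finally, go past the top to the product end and look once again at the ring bond between C1 and N3. There the calculation finds that 99% into the stretch of the path in which the bonds change, the electronic energy at B3LYP-D3(BJ)/def2-SVP in the gas phase stands at 39.2 kcal/mol above the minimum at the reactant end of the path; C1-N3 is 1.61 Å long (bond order 0.89).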